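At the reactant end of the path, before any bond has started to change, there is one molecule and nothing else. The step as drawn is `C/C(Br)=[C:4]1\[CH2:7][C:3](=O)[O:6]1>>CC(Br)=[C:4]=[O:6].O=[C:3]=[CH2:7]`. As drawn, from left to right, this step is a [2+2] cycloreversion of a 4-alkylidene beta-lactone to two ketenes.

What does the reactant look like? Its labelled structure is `C/C(Br)=[C:4]1\[CH2:7][C:3](=O)[O:6]1`, and it is built on a four-membered ring of C3, C7, C4 and O6. Going round the ring, C3 is bonded to C7 and to O6, O6 is bonded to C4, and C4 is bonded to C7. C3 also carries a carbonyl oxygen outside the ring, so C3 and O6 belong to the ester group of the lactone. C4 carries a double bond out of the ring to an alkene carbon that has no label.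

Which bonds change? Two ring bonds break. C7-C4 breaks; this is the carbon-carbon bond between the methylene carbon and the ring's alkene carbon. C3-O6 breaks; this is the single bond of the ester group between the carbonyl carbon and the ring oxygen. No new bond joins two atoms that were apart. The remaining two ring bonds stay and change their order: C7-C3 rises to a double bond, and O6-C4 rises to a double bond.

What does each fragment become? C3 leaves with C7 and with its carbonyl oxygen, and this fragment is `[CH2:7]=[C:3]=O`. Its central carbon, C3, has a double bond to oxygen and a double bond to C7. O6 leaves with C4, and this fragment is `CC(Br)=[C:4]=[O:6]`. Its central carbon, C4, has a double bond to O6 and keeps its double bond to the unlabelled alkene carbon.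

What do the reacting atoms bear? C7 bears two hydrogens and no other group. C3 bears the carbonyl oxygen. O6 bears no group of its own. C4 bears no hydrogen, and next to it stands the alkene carbon, which carries a bromine atom and a methyl group. Neither the bromine atom nor the methyl group stands directly on a reacting atom. Both of them end up in `CC(Br)=C=O`, while the C7 end of `C=C=O` carries hydrogens alone.

Counted from the minimum at the reactant end of the path, the energies are electronic, at B3LYP-D3(BJ)/def2-SVP in the gas phase; how far a bond has come is measured by the share made of its change in Wiberg bond order from end to end of the path. 49.2 kcal/mol is the barrier, +27.4 kcal/mol the reaction energy. At the saddle point C7-C4 measures 1.64 Å (bond order 0.73) and C3-O6 measures 2.45 Å (bond order 0.14).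

The 53 steps of its class, computed alike, have a median of 57% for how far the two breaking bonds have come at the saddle point, and eight of ten lie between 54% and 62%; here it is 56% on the mean: this step lies inside that span. These steps split at their median reaction energy, +24.5 kcal/mol: the less uphill half has its saddle points at a median of 60%, the other half at 56%: in this class the bonds have come further at the saddle points of the less uphill steps; this step is of the more uphill half. Over 154 classes computed alike the classes' saddle points lie at a median of 26% in the most downhill third of the classes, by their median reaction energies (-108.0 kcal/mol to -35.0 kcal/mol), of 39% in the middle third and of 51% in the third at the uphill end (-10.0 kcal/mol to +38.3 kcal/mol); this step's class, at +24.5 kcal/mol, stands in the last third; for related steps textbooks know this direction, the more downhill the earlier the saddle point, as the Hammond postulate; inside this step's own class, as said, the halves do not show it. Over the steps of this step's class the bond in C7-C4's place is the further along at the saddle point in 0 of every 100, the one in C3-O6's place in 98; in 2 the two are level or no call can be made; in this step C3-O6 is the further along. Eight of ten or more of the steps of this step's class keep within 5 points of its median; allow for as much on a next step of the class.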